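A: The step as drawn is `CO[C:7]([O:6][CH2:4][C:3](C1CCCC1)=[CH2:1])=[S:9]>>CO[C:7](=[O:6])[S:9][CH2:1][C:3](C1CCCC1)=[CH2:4]`. C7 carries a methoxy group and S9 as a double bond. O6 links C7 to the methylene C4, and C3 bears the cyclopentyl ring and the terminal methylene C1.

B: Which bonds change?

A: S9-C1 forms and O6-C4 breaks. C7-O6 and C4-C3 each rise to a double bond, while S9-C7 and C3-C1 each drop to a single bond.

B: What class of step is that?

A: As drawn, from left to right, this step is a concerted [3,3] rearrangement of an O-allylic thiono compound to the S-allylic thiolo compound.

B: And its transition state?

A: The reacting atoms S9, C7, O6, C4, C3 and C1 form a ring of six atoms, a chair at the saddle point.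

B: What would one expect of the barrier from the structures alone?

A: The forecaster reasoned that O6-C4 was fairly weak because it sat next to the thiocarbonyl. The forecaster pictured a large soft sulfur bonding well to C1 at long distance. The methoxy group on C7 should raise the barrier slightly by donating into the thiocarbonyl. The cyclopentyl group on C3 should have only a weak effect. The forecaster concluded that the barrier would stay below that of an all-carbon rearrangement.

B: And the energy of the whole step?

A: The forecaster reasoned that the carbonyl would gain far more than the thiocarbonyl lost. The new carbon-sulfur single bond should be not much weaker than the lost carbon-oxygen single bond. The alkene would simply move. The forecaster expected a clearly exothermic step.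

B: How high is the barrier?

A: Energies are given in electronic energy at ωB97M-V/def2-TZVP//B3LYP-D3(BJ)/def2-SVP in the gas phase, unless something else is named, and a barrier is counted from the reactant at its lowest located minimum. The calculation finds a barrier in electronic energy above the reactant at its lowest located minimum at ωB97M-V/def2-TZVP//B3LYP-D3(BJ)/def2-SVP in the gas phase that comes to 32.0 kcal/mol. The blind forecast of 26.0 kcal/mol for the barrier in electronic energy above the reactant at its lowest located minimum at ωB97M-V/def2-TZVP//B3LYP-D3(BJ)/def2-SVP in the gas phase lies 6.0 kcal/mol under the calculated value.

B: What stands beside that figure in the other kinds of energy?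

A: Next comes a barrier in electronic energy with zero-point energy above the reactant at its lowest located minimum at ωB97M-V/def2-TZVP//B3LYP-D3(BJ)/def2-SVP in the gas phase that comes to 30.4 kcal/mol. Then comes a barrier in enthalpy above the reactant at its lowest located minimum at ωB97M-V/def2-TZVP//B3LYP-D3(BJ)/def2-SVP in the gas phase that comes to 30.2 kcal/mol.

B: What is the free energy of activation?

A: It is the climb from reactant to transition state with heat and molecular motion counted in. This saddle point has a barrier in free energy (harmonic, 1 atm) above the reactant at its lowest located minimum at ωB97M-V/def2-TZVP//B3LYP-D3(BJ)/def2-SVP in the gas phase that comes to 30.9 kcal/mol.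

B: And the low modes and the standard state?

A: The three remaining variants are a barrier in free energy (harmonic, 1 M) above the reactant at its lowest located minimum at ωB97M-V/def2-TZVP//B3LYP-D3(BJ)/def2-SVP in the gas phase that comes to 30.9 kcal/mol, a barrier in free energy (low modes after Grimme, 1 atm) above the reactant at its lowest located minimum at ωB97M-V/def2-TZVP//B3LYP-D3(BJ)/def2-SVP in the gas phase that comes to 30.9 kcal/mol and a barrier in free energy (low modes after Grimme, 1 M) above the reactant at its lowest located minimum at ωB97M-V/def2-TZVP//B3LYP-D3(BJ)/def2-SVP in the gas phase that comes to 30.9 kcal/mol.

B: Where else can the count begin?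

A: The path has a starting point of its own, with a barrier in electronic energy above the minimum at the reactant end of the path at ωB97M-V/def2-TZVP//B3LYP-D3(BJ)/def2-SVP in the gas phase that comes to 29.0 kcal/mol.

B: Where does the step lead?

A: The step has a reaction energy of -13.0 kcal/mol in electronic energy between the minima at the two ends of the path at ωB97M-V/def2-TZVP//B3LYP-D3(BJ)/def2-SVP in the gas phase. It also has a reaction energy of -11.7 kcal/mol in electronic energy between the minima at the two ends of the path at B3LYP-D3(BJ)/def2-SVP in the gas phase. The calculation adds a reaction energy of -15.6 kcal/mol in electronic energy between the separate, relaxed molecules of the two sides at ωB97M-V/def2-TZVP//B3LYP-D3(BJ)/def2-SVP in the gas phase. The blind forecast of -14.0 kcal/mol for the reaction energy in electronic energy between the separate, relaxed molecules of the two sides at ωB97M-V/def2-TZVP//B3LYP-D3(BJ)/def2-SVP in the gas phase lies 1.6 kcal/mol over the calculated value and counts as a hit.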